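The reaction as drawn, `C=[C:2]1[O:9][C:3](=O)[C@:4]1(C)C(=O)C(F)(F)F>>C=[C:2]=[C:4](C)C(=O)C(F)(F)F.O=[C:3]=[O:9]`, places a methylene group on C2 by a double bond, and a methyl group and a trifluoroacetyl group on C4. As drawn, from left to right, this step is a loss of carbon dioxide from a 4-alkylidene beta-lactone to an allene. The reactant `C=[C:2]1[O:9][C:3](=O)[C@:4]1(C)C(=O)C(F)(F)F` is built on a four-membered ring of C2, O9, C3 and C4: O9 links C2 to C3, C4 closes the ring by its bonds to C2 and C3, and C3 carries a carbonyl oxygen outside the ring. C2 bears no hydrogen, and the carbonyl carbon of the trifluoroacetyl group stands next to C4. Two bonds of the ring break, C4-C3 and O9-C2. C3 leaves C4 and departs with O9 and the carbonyl oxygen as `O=[C:3]=[O:9]`. C3-O9 rises to a double bond. The other product is `C=[C:2]=[C:4](C)C(=O)C(F)(F)F`. C4-C2 rises to a double bond, which places C2 between two double bonds, one to the methylene carbon and one to C4. C4 is drawn with a defined configuration in the reactant, and that mark is absent from the product. One level serves throughout, B3LYP-D3(BJ)/def2-SVP, and the energies are electronic; each barrier stands above the reactant at its lowest located minimum; nothing was optimised in a solvent model: the gas-phase geometries are kept, and the energy in such a model is computed on them as they are. This step has a barrier of 40.6 kcal/mol in the gas phase and one of 40.2 kcal/mol in a conductor-like polarizable continuum model of toluene; that makes a shift of -0.4 kcal/mol. Among the steps counted for the class, 60 in all, the median shift of the barrier is -1.1 kcal/mol; eight of ten lie between -1.9 kcal/mol and -0.2 kcal/mol; this step belongs to those counted and lies within that span. As for a further step of this class, take 1.1 kcal/mol off its barrier in the gas phase to estimate the one in the conductor-like model of toluene, the margin being 0.9 kcal/mol, the farthest that the span runs from its median; the margin speaks of the shift alone and leaves open whether the continuum model is right; more than half of the median shift is margin here (0.9 kcal/mol of 1.1 kcal/mol): the direction carries to a further step, the size much less so. For the step at hand, 40.6 kcal/mol less 1.1 kcal/mol gives 39.5 kcal/mol; the barrier computed in the conductor-like model of toluene is 40.2 kcal/mol, so that 0.7 kcal/mol lies between the two, inside the margin; with nothing taken off the gap would be 0.4 kcal/mol: on this step the rule does worse than leaving the barrier as it is.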